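An ethyl group and an aminooxy-bearing carbon flank one ether oxygen in the reactant of this step, drawn with its products as `C[CH2:4]O[C@H:1](C)[O:6]N>>C[C@H:4]1O[C@@H:1]1C.N[OH:6]`. The bonds that change in this step: a carbon-carbon bond forms, a hydrogen-oxygen bond forms, a carbon-hydrogen bond breaks and a carbon-oxygen bond breaks; the members of its class, steps that start from one molecule, drawn from two public data sets and recomputed here, share this pattern. Of a structure only the changing bonds, and which of them have an atom in common, decide on membership; 10 non-hydrogen atoms is the largest member's size. In the reactant, C1 bears a methyl group, one hydrogen, the ether oxygen and O6, and it is a stereocentre as drawn. O6 carries the amino group. C4 is the methylene carbon of the ethyl group: it bears a methyl group, the ether oxygen and two hydrogens, one of which is H4. No direct bond joins C1 and C4 in the reactant; the ether oxygen lies between them. C1-O6 breaks and C4-H4 breaks, while O6-H4 forms and C1-C4 forms. At the saddle point the reacting atoms C1, C4, H4 and O6 make up a ring of four atoms. New in the product `C[C@H:4]1O[C@@H:1]1C` is a three-membered ring of C1, C4 and the ether oxygen, an oxirane in which each ring carbon now bears one methyl group and one hydrogen, with C4 a stereocentre as drawn. The other product, `N[OH:6]`, is hydroxylamine, in which O6 holds the former H4 and the amino group. The geometries come from B3LYP-D3(BJ)/def2-SVP; the barriers, electronic energies in the gas phase, count from the minimum at the reactant end of the path. -0.6 kcal/mol: by so much this step's barrier moves from B3LYP/def2-SVP, 89.6 kcal/mol, to B3LYP-D3(BJ)/def2-SVP, 89.0 kcal/mol. In its class, 37 steps computed alike, the same change comes to -0.8 kcal/mol in the median and to between -1.6 kcal/mol and -0.3 kcal/mol in eight of ten: this step lies inside that span. The barrier at B3LYP-D3(BJ)/def2-SVP of a next step computed alike is estimated by its barrier at B3LYP/def2-SVP with the class's median added, give or take 0.8 kcal/mol: eight of ten or more of the counted steps lay inside. If nothing is added, this step's barrier at B3LYP/def2-SVP is 0.6 kcal/mol off the one at B3LYP-D3(BJ)/def2-SVP; once the median is added the distance is 0.2 kcal/mol (the sum: 88.8 kcal/mol): within the allowance. The 37 steps counted include this step.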